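Notes to self on one radical step. The reaction as drawn: `C[C@H]1O[C@H]([C@H](O)[C@@H]1O)n1c(=O)nc(N)[c:9]([CH:5]=[CH2:6])c1.[N:4](C)(C)[CH2:7]>>[CH2:7]([CH2:6][CH:5][c:9]1c(nc(n([C@H]2[C@@H]([C@H](O)[C@H](O2)C)O)c1)=O)N)[N:4](C)C`. On the substrate `n1([C@H]2[C@H](O)[C@@H]([C@@H](C)O2)O)c(nc(N)[c:9]([CH:5]=[CH2:6])c1)=O`, C6 is the methylene end of the vinyl group and carries only hydrogens. C5 links C6 to the ring carbon C9, and C9 sits next to the ring carbon that bears the amino group. On the other side stands the dimethylaminomethyl radical `C[N:4](C)[CH2:7]`, where the radical carbon C7 is bonded directly to N4, and N4 carries two methyl groups. From the drawings, C6-C7 forms and C6-C5 falls to a single bond. In the product C5 carries the unpaired electron.

In kind, the step is an attack of a carbon radical on the unsubstituted end of a vinyl arene.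

What would one expect from the structures alone? The forecaster reasoned that forming the new sigma bond at the expense of the vinyl pi bond should release energy. It expected conjugation in the product radical to add to that. The forecaster thought the attacking radical would give up its stabilisation from the adjacent nitrogen. It also expected the vinyl group to lose its conjugation with the ring. From that balance the forecaster expected a net release of energy. For the barrier, the forecaster reasoned that a purely electronic energy carries no zero-point or entropy penalty. It expected dispersion attraction between the partners to help in the gas phase. The stabilised radical and a favourable polar match should also keep the barrier down.

Now the energies. For everything that comes next, the scale is gas-phase electronic energy, from the separated molecules, except where stated. The source of the geometries and energies is OrbMol v2 (a neural network potential).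

The saddle point comes out with a 2.6 kcal/mol barrier above the separated molecules, in electronic energy. On that number, the blind forecast of 3.0 kcal/mol for the barrier in electronic energy above the separate molecules proved 0.4 kcal/mol too high. The barrier comes from one starting conformer.

Next, the kind of energy. The treatment of soft vibrations used below places each vibration between a plain oscillator and a free rotor, and the softer the vibration, the closer to the rotor. Switching kind, the same saddle point carries a 16.7 kcal/mol barrier above the separated molecules, in free energy (298 K, 1 atm, low modes treated after Grimme). On the scale of free energy, the barrier counted from the separate molecules is 14.1 kcal/mol higher than in electronic energy.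

Then the zero of the count, which can be chosen too. With the second zero, the calculation finds an 8.9 kcal/mol barrier above the partners' complex, in electronic energy. From the complex of both partners the electronic barrier is 6.3 kcal/mol higher than from the isolated molecules. The matching figure for the other kind of energy is a 10.0 kcal/mol barrier above the partners' complex, in free energy.

Last, the product side. The step shows a reaction energy of -20.1 kcal/mol from one end of the path to the other (a count that starts at the reactant complex), in electronic energy. It also has a reaction energy of -26.3 kcal/mol between the isolated, relaxed molecules of both sides, in electronic energy. The blind guess of -25.0 kcal/mol for the reaction energy in electronic energy between the separated, relaxed molecules of both sides was 1.3 kcal/mol too high. The potential was trained to match ωB97M-V/def2-TZVPD. The energy of the separated reactants was raised by four tenths of a kcal/mol, to match DFT on like steps.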